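`N#Cc1ccc([C:6]2=[C:2](Cl)[CH2:1][C:4](=[O:3])[CH2:8]2)cc1`

The reactant is a five-membered carbon ring with a ketone in it. Around the ring the labels run C4, C1, C2, C6, C8 and back to C4. C4 carries the carbonyl oxygen O3, and its two ring neighbours, C1 and C8, are methylene groups. Next to these stand the two carbons of the ring's double bond: C2 bears a chlorine atom, and C6 bears a benzene ring with a cyano group opposite the point of attachment. The reaction as drawn is `N#Cc1ccc([C:6]2=[C:2](Cl)[CH2:1][C:4](=[O:3])[CH2:8]2)cc1>>N#Cc1ccc([C:6]([C:2](Cl)=[CH2:1])=[CH2:8])cc1.[C-:4]#[O+:3]`.

The step drawn here, read from left to right, is a cheletropic loss of carbon monoxide from a cyclic ketone to a diene.

The drawing settles what has to change. C1-C4 breaks and C8-C4 breaks. C4 is bonded to three atoms in the reactant and to one atom, O3, in carbon monoxide. The carbon-oxygen bond goes from the double bond of the ketone to the triple bond drawn for carbon monoxide. C1-C2 rises to a double bond, C6-C8 rises to a double bond, and C2-C6 drops to a single bond. The ring is gone on the product side, and C1 and C8 are the two methylene ends of the diene. The chlorine atom stays on C2, and the ring with the cyano group stays on C6.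

What the drawing leaves open can be put as questions. How high is the barrier? Where on the path does the transition state lie? How many stages does the path have? And does one of the two bonds to C4 break ahead of the other?

Two quantities will follow these bonds, and energy comes with them. The bond orders are of Wiberg's kind, in the IAO basis and the charges are IAO charges. What follows is electronic energy at B3LYP-D3(BJ)/def2-SVP in the gas phase wherever nothing else is named, with each barrier counted from the minimum at the reactant end of the path.

The bonds to look at are C1-C4 and C8-C4, on either side of the carbonyl carbon. 3% into the stretch of the path in which the bonds change, the electronic energy at B3LYP-D3(BJ)/def2-SVP in the gas phase stands at 20.3 kcal/mol above the minimum at the reactant end of the path; C1-C4 is 1.61 Å long (bond order 0.89), C8-C4 is 1.58 Å long (0.91).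

The eye now goes to the top of the climb. The climb comes out as a barrier in electronic energy above the minimum at the reactant end of the path at B3LYP-D3(BJ)/def2-SVP in the gas phase that comes to 56.9 kcal/mol. Beside it stands a barrier in electronic energy above the minimum at the reactant end of the path at ωB97M-V/def2-TZVP//B3LYP-D3(BJ)/def2-SVP in the gas phase that comes to 57.7 kcal/mol.

Where does that top stand along the path? The transition state lies at 53% of the stretch of the path in which the bonds change, and judged by how far the bond changes have come, the transition state is central.

How many stages are there between the two ends? The path has a single stage.

That leaves the two bonds to C4 and the question of their sequence. Along the path C1-C4 and C8-C4 change together. C1-C4 reaches half of its change at 47% of the stretch of the path in which the bonds change, and C8-C4 reaches half of its change at 48% of that stretch. At the transition state, C1-C4 and C8-C4 are about equally far along.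

Past the transition state, the same two bonds are the ones to read once more, with C4 and O3 as the unit that carries them both. 96% into the stretch of the path in which the bonds change, the electronic energy at B3LYP-D3(BJ)/def2-SVP in the gas phase stands at 41.4 kcal/mol above the minimum at the reactant end of the path; C1-C4 is 2.65 Å long (bond order 0.06), C8-C4 is 2.61 Å long (0.07).

The point at 96% of that stretch is not the path's end: its energy stands 11.4 kcal/mol above the minimum at the product end of the path. The step as a whole has a reaction energy of 30.0 kcal/mol in electronic energy between the minima at the two ends of the path at B3LYP-D3(BJ)/def2-SVP in the gas phase. This step's reaction energy is better taken from ωB97M-V/def2-TZVP, which on the same geometries gives +24.1 kcal/mol.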